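`[Pd:3]<-1(<-[CH:5](=[CH2:6]1)C(=O)OC)([c:1]1cccc(c1)-c1ccc2/C(=N/O)CC(C)(c2c1)C)([Br:4])<-[P:2](C)(C)C`

The indane with its oxime and its methyl groups comes through this step unchanged, and the methyl ester stays on C5. The step reads `[Pd:3]<-1(<-[CH:5](=[CH2:6]1)C(=O)OC)([c:1]1cccc(c1)-c1ccc2/C(=N/O)CC(C)(c2c1)C)([Br:4])<-[P:2](C)(C)C>>[Pd:3]<-1<-2([Br:4])([C@H:5](C(OC)=O)[CH2:6][c:1]32[cH]1ccc(-c1cc2c(cc1)/C(=N/O)CC2(C)C)c3)<-[P:2](C)(C)C`. As drawn, the step is an insertion of an alkene into a bond between palladium and an aryl carbon. As drawn, C1-C6 forms, Pd3-C6 breaks, C5-C6 drops to a single bond, Pd3-C5 becomes a sigma bond and Pd3-C1 loosens. Aryl carbon C1 and the alkene C5-C6 both sit on Pd3; C1 belongs to the benzene ring joined to the indane, C5 carries the ester and C6 is the terminal methylene. The ligands on Pd3 at the start include trimethylphosphine and bromide. The source of both geometries and energies is a neural network potential named OrbMol v2. On Pd3, C1 lies opposite Br4 at the start and C5 opposite P2 at the end; forms with the ligands rearranged were left out. Just this step of the cycle was computed. At the start the alkene already lies near the plane of the other ligands, and the cost of turning it from an upright form is not counted.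

The forecaster had the drawing, the kind of step, the method and a note on the starting form, and no number. The forecaster took the metal as square planar, with the alkene opposite the phosphine and beside the aryl group, already lined up for insertion, and little turning to pay for. A neutral bromide complex seemed a weaker electrophile than a cationic one, and that argued for a moderate barrier over a very low one. The forecaster judged that the ester on C5 made the alkene a good acceptor and that C6 was the natural site for the aryl group, which left the metal on the carbon next to the ester and promised some help over a plain olefin. The phosphine opposite the alkene was thought to loosen the alkene's hold a little, and the indane was set aside as a spectator. The saddle was pictured as fairly early to midway, with the aryl group keeping its contact with the metal as it migrated. The forecaster reasoned that trading a metal-aryl bond and a pi bond for a carbon-carbon sigma bond and a metal-alkyl bond was clearly downhill, with the ring's retained side-on contact adding some stabilisation.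

Here is the path itself. C1-C6 is 2.72 Å at the start, 1.98 Å at the saddle and 1.52 Å at the end. The guess for C1-C6 at the saddle point, 2.05 Å, proved 0.07 Å too long. Pd3-C1 runs from 2.01 Å at the start to 2.10 Å in the transition structure. The guess of 2.11 Å for Pd3-C1 at the saddle point came out 0.01 Å too long. Pd3-C6 stands at 2.32 Å at the saddle point, against 2.35 Å at the start and 2.70 Å at the end. C5-C6 comes to 1.42 Å at the saddle point, against 1.35 Å at the start and 1.52 Å at the end. Pd3-C5 is 2.12 Å in the transition state and 2.07 Å at the end. At the start Pd3-P2 is 2.26 Å, at the transition state 2.31 Å, at the end 2.39 Å. Pd3-Br4 is 2.54 Å at the start, 2.47 Å at the saddle point and 2.44 Å at the end. In the product drawing C6 is a methylene joining C5 to ring carbon C1, and C5 holds the ester and Pd3. OrbMol v2 approximates ωB97M-V/def2-TZVPD, and a small network trained at that level on like steps corrected its electronic energies. The ring that moved stays on Pd3 at the end, side-on through C1 and its neighbour. Gas-phase electronic energy is meant, measured from the starting form. The path passes through a saddle point 11.4 kcal/mol above the start. The path was traced from a single starting conformer. That same saddle point gives a barrier that comes to 21.8 kcal/mol for the way back. The second minimum sits 10.4 kcal/mol below the first. For the barrier the forecast came to 17.0 kcal/mol, 5.6 kcal/mol too high. The forecast of -14.0 kcal/mol for the end minus the start lay 3.6 kcal/mol too low.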